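How do I read this step, `CO[c:9]1c(=O)o[cH:3][cH:5][cH:7]1.CO[C:4]#[C:8]C>>CO[C@@:9]12C(=O)O[C@@H:3]([CH:5]=[CH:7]1)[C:8](C)=[C:4]2OC`, and what margin should I keep on its energy?

The step drawn here, read from left to right, is a Diels-Alder reaction of a 2-pyrone with an alkyne.

Two new bonds form, C9-C4 and C3-C8, and no bond breaks. The left side holds two molecules. The pyrone `CO[c:9]1[cH:7][cH:5][cH:3]oc1=O` is a six-membered ring of five carbons and one oxygen, with a carbonyl group next to the ring oxygen and a methoxy group on the carbon beside the carbonyl. The alkyne `C[C:8]#[C:4]OC` is a short chain around a carbon-carbon triple bond, with a methoxy group at one end and a methyl group at the other. The labels place these groups: C9 carries the methoxy group of the pyrone and is bonded to the carbonyl carbon; C3 carries one hydrogen and is bonded to the ring oxygen; C4 carries the methoxy group of the alkyne, and C8 carries the methyl group. In the pyrone, C9-C7 and C5-C3 are double bonds; each drops to a single bond, and C7-C5 rises to a double bond. The triple bond C4-C8 becomes a double bond. The product `CO[C:4]1=[C:8](C)[C@@H:3]2[CH:5]=[CH:7][C@@:9]1(OC)C(=O)O2` is one bicyclic molecule with C9 and C3 as its bridgeheads. Three bridges of two atoms each link them: the carbonyl carbon with the ring oxygen, C7 with C5, and C4 with C8.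

Both levels are run on one set of geometries, from B3LYP-D3(BJ)/def2-SVP; reaction energies are differences between the separate, relaxed molecules of the two sides; all energies are electronic energies in the gas phase. At M06-2X/def2-TZVP this step's reaction energy is -36.3 kcal/mol; at ωB97M-V/def2-TZVP it is -42.9 kcal/mol; that is a shift of -6.6 kcal/mol. Within the class, over 389 counted steps, the median shift is -4.9 kcal/mol and eight of ten fall between -5.9 kcal/mol and -4.3 kcal/mol; this step is among those counted and lies under that span. On a further step of the class, take 4.9 kcal/mol off its reaction energy at M06-2X/def2-TZVP to estimate the one at ωB97M-V/def2-TZVP, give or take 1.0 kcal/mol, that span's farthest reach from its median; the margin tells how well the one level can stand in for the other in this class, not how accurate either is. Applied to this step, the rule turns -36.3 kcal/mol into -41.2 kcal/mol (less 4.9 kcal/mol); the value computed at ωB97M-V/def2-TZVP is -42.9 kcal/mol; the difference, 1.7 kcal/mol, is outside the margin.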